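The ring of `COC(=O)[C:9]1=[C:8](C(F)(F)F)[N:5](C)[C:4](=[O:10])[C:3]1=O` has five atoms. Going round it from the nitrogen, N5 bears a methyl group, C4 and C3 each bear a carbonyl oxygen, C9 bears an ester group, and C8 bears the trifluoromethyl group. The partner `COC(=O)[C:9]1=[C:8](c2ccccc2Cl)[N:5](C)[C:4](=[O:10])[C:3]1=[O:1]` has the same ring with the same groups on N5, C4, C3 and C9. Its C8 bears a 2-chlorophenyl group, and that is the one change.

The step itself is `COC(=O)[C:9]1=[C:8](C(F)(F)F)[N:5](C)[C:4](=[O:10])[C:3]1=O>>COC(=O)[C:9](/[C:8](C(F)(F)F)=[N:5]/C)=[C:3]=O.[C-:4]#[O+:10]`. N5-C4 breaks and C4-C3 breaks, and C4 leaves with O10 as carbon monoxide, with C4-O10 rising to a triple bond. In the open chain that remains, N5-C8 rises to a double bond, C9-C8 drops to a single bond and C3-C9 rises to a double bond, which leaves a ketene at C3. The varied group therefore sits on C8, an atom that keeps both of its ring neighbours as drawn. C8 stands directly beside N5, and N5 loses its bond to C4.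

What should a change at C8 do to the barrier? One would expect the group to matter through how it handles positive character developing at C8. The forecaster pictured N5 turning from an amide-type donor into an imine nitrogen while C8 took on partial positive character. The forecaster reasoned that the 2-chlorophenyl ring could share charge with C8 and support the forming double bond. It reasoned that the trifluoromethyl group would make C8 electron poor and N5 a poorer donor. It thought the leaving carbon monoxide would drive the reaction more than the group on C8 would. The forecaster expected the 2-chlorophenyl member to have the lower barrier.

The level is ωB97M-V/def2-TZVP//B3LYP-D3(BJ)/def2-SVP in the gas phase and the energies are given in electronic energy, unless something else is named; a barrier is counted from the reactant at its lowest located minimum. The blind forecast that the 2-chlorophenyl member would have the lower barrier does not hold: the barrier in electronic energy above the reactant at its lowest located minimum at ωB97M-V/def2-TZVP//B3LYP-D3(BJ)/def2-SVP in the gas phase for the 2-chlorophenyl member, 43.1 kcal/mol, is higher than that for the trifluoromethyl member, 41.1 kcal/mol. On the size of the gap, the blind forecast of 2.0 kcal/mol for the gap by which the 2-chlorophenyl member would lie below the other, both barriers taken in electronic energy above the reactant at its lowest located minimum at ωB97M-V/def2-TZVP//B3LYP-D3(BJ)/def2-SVP in the gas phase, came out 4.0 kcal/mol too large. In the calculation, the barrier in electronic energy above the reactant at its lowest located minimum at ωB97M-V/def2-TZVP//B3LYP-D3(BJ)/def2-SVP in the gas phase of the 2-chlorophenyl member lies 2.0 kcal/mol above that of the trifluoromethyl member. A second pair of barriers stands beside these: the barrier in electronic energy above the reactant at its lowest located minimum at B3LYP-D3(BJ)/def2-SVP in the gas phase for the trifluoromethyl member, 43.3 kcal/mol, is lower than that for the 2-chlorophenyl member, 45.7 kcal/mol.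

What do the two saddle points look like, beginning with N5-C4, the breaking bond at the atom beside C8? The trifluoromethyl member shows lengths of 2.10 Å for N5-C4 and 2.16 Å for C4-C3 at the transition state of the trifluoromethyl member, and the 2-chlorophenyl member shows lengths of 2.09 Å for N5-C4 and 2.27 Å for C4-C3 at the transition state of the 2-chlorophenyl member. By bond order is meant the Wiberg bond order in the IAO basis, at B3LYP-D3(BJ)/def2-SVP. The two members are about the same in the N5-C4 distance and the mean share of their change in bond order that the two breaking bonds have made, all at the transition state.

And C4-C3, the other bond to the leaving carbon? C4-C3 at the transition state of the trifluoromethyl member, 2.16 Å, is shorter than that bond at the transition state of the 2-chlorophenyl member, 2.27 Å.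

How evenly do the two breaking bonds change? The synchronicity at the transition state of the trifluoromethyl member, 0.93, is smaller than that at the transition state of the 2-chlorophenyl member, 1.00.

Where on the path do the saddle points lie? The transition state is late in both members.

And where does the step end, once carbon monoxide and the open chain stand apart? The reaction energy in electronic energy between the separate, relaxed molecules of the two sides at ωB97M-V/def2-TZVP//B3LYP-D3(BJ)/def2-SVP in the gas phase for the trifluoromethyl member, 24.4 kcal/mol, is lower than that for the 2-chlorophenyl member, 28.9 kcal/mol.

Does the C4-C3 distance at the transition state go along with the barrier here?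

In this pair the lower barrier in electronic energy above the reactant at its lowest located minimum at ωB97M-V/def2-TZVP//B3LYP-D3(BJ)/def2-SVP in the gas phase goes with the shorter C4-C3 distance at the transition state.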